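What does this ketene become when its chain closes, and which bonds change on the way?

Look at the two ends of the chain in the drawing: `O=[C:4]=[CH:1]/[CH:9]=[C:7](/C1OCCO1)[CH:6]=[CH2:2]>>O=[C:4]1[CH2:2][CH:6]=[C:7](C2OCCO2)[CH:9]=[CH:1]1`. C4 is the ketene carbon, double-bonded to the oxygen and to C1, and it carries no hydrogen. C2 is a methylene end, double-bonded to C6. C7 stands next to C6, has no hydrogen, and bears a dioxolane ring, joined through the ring carbon between its two oxygens. C1, C9 and C6 each carry one hydrogen.

The step drawn here, read from left to right, is a six-electron ring closure of a dienylketene to a cyclohexa-2,4-dienone.

The molecule on the left is an open chain that runs C4, C1, C9, C7, C6, C2. The molecule on the right is a cyclic ketone with a six-membered carbon ring. C4-C2 forms, and it is the one new bond; the drawing has no bond that breaks. C4-C1 drops to a single bond, C9-C7 drops to a single bond, and C6-C2 drops to a single bond. C1-C9 rises to a double bond, and C7-C6 rises to a double bond. On the right, C4 is the carbonyl carbon, and C2 is a ring methylene between C4 and C6.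

Each reaction energy is taken between the reactant and the product, each at its lowest located minimum; the geometries come from B3LYP-D3(BJ)/def2-SVP and stay the same at both levels; the energies are electronic, in the gas phase. For this step the calculation gives a reaction energy of -25.6 kcal/mol at B3LYP-D3(BJ)/def2-SVP and of -23.3 kcal/mol at B3LYP-D3(BJ)/def2-TZVP; that is a shift of +2.3 kcal/mol. In this class, with 127 steps counted, the shift has its median at +3.3 kcal/mol; +2.5 kcal/mol to +4.2 kcal/mol holds eight of ten; this step is among those counted and lies under that span. For a further step of this class, the class's rule gives that step's reaction energy at B3LYP-D3(BJ)/def2-TZVP as the one at B3LYP-D3(BJ)/def2-SVP plus 3.3 kcal/mol, allowing 0.9 kcal/mol, as far as that span reaches from the median; the margin is on the shift between the two levels alone, not on how accurate either level is. For this step the rule yields -25.6 kcal/mol plus 3.3 kcal/mol, that is -22.3 kcal/mol; at B3LYP-D3(BJ)/def2-TZVP the calculation gives -23.3 kcal/mol; the two values lie 1.0 kcal/mol apart, outside the margin.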